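`F[C:8](=[CH2:3])[CH:6]=[O:4].CCO[CH:1]=[CH2:2]>>CCO[C@H:1]1[O:4][CH:6]=[C:8](F)[CH2:3][CH2:2]1`

`Cl[C:8](=[CH2:3])[CH:6]=[O:4].CCO[CH:1]=[CH2:2]>>CCO[C@@H:1]1[O:4][CH:6]=[C:8](Cl)[CH2:3][CH2:2]1`

Each of the two reactions drawn here, read from left to right, is a hetero-Diels-Alder reaction of a heterodiene with an alkene.

Both reactions share one alkene, ethyl vinyl ether: C1 bears the ethoxy group and C2 is its terminal methylene carbon. Both heterodienes share one skeleton as well, that of an unsaturated aldehyde: the carbonyl oxygen O4 is double-bonded to C6, C6 is joined to C8, and C8 is double-bonded to the terminal methylene carbon C3. Two new bonds form in each reaction: C3-C2 joins the two methylene carbons, and O4-C1 joins the carbonyl oxygen to the ethoxy-bearing carbon. C3-C8, C6-O4 and C2-C1 each drop to a single bond, and C8-C6 rises to a double bond. Neither drawing breaks a bond outright. The one group that differs is the halogen on C8: a fluorine atom in the fluoro member, a chlorine atom in the chloro member. C8 takes part in neither new bond, and it is directly bonded to C3, one end of the new C3-C2 bond. Each product is a six-membered ring of C1, C2, C3, C8, C6 and O4; the ethoxy group remains on C1 and the halogen on C8, an alkene carbon of the ring.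

The level B3LYP-D3(BJ)/def2-SVP and the gas phase hold for every barrier here; two barriers that lie 1.0 kcal/mol or less apart count as too close to call; the two barriers have one kind of zero: the separated molecules; both kinds of energy rest on the geometries computed at B3LYP-D3(BJ)/def2-SVP, and the harmonic frequencies are computed there too; the free energies are for 298.15 K, each molecule taken as an ideal gas at 1 atm; two freely moving molecules have become one body at the saddle point, which trades translation and rotation for vibration, and the free energy counts this trade where the electronic energy does not.

In electronic energy the calculation gives 12.2 kcal/mol for the fluoro member and 8.9 kcal/mol for the chloro member; the chloro member's is the lower by 3.3 kcal/mol.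

The fluoro member comes to a barrier of 26.5 kcal/mol in free energy, the chloro member to one of 23.3 kcal/mol: the two lie 3.2 kcal/mol apart, and the chloro member has the lower barrier.

The fluoro member's barrier moves by +14.3 kcal/mol from electronic energy to free energy, the chloro member's by +14.4 kcal/mol; with its sign, as the chloro member's barrier less the fluoro member's, the gap reads -3.3 kcal/mol and then -3.2 kcal/mol: a move of 0.1 kcal/mol.

Among 110 counted pairs that 138 reactions of the class form, a gap moves by 0.2 kcal/mol in the median where a barrier moves by 14.5 kcal/mol (sizes alone), and by 0.4 kcal/mol or less in eight pairs of ten; of the 65 pairs whose gap is called in electronic energy, the order is kept in free energy by 64, turned round by none and too close to call for 1; this pair is among those counted.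

With a further pair of the class in view, the gap in free energy is estimated as the gap in electronic energy, plus or minus 0.4 kcal/mol in eight cases of ten; the barriers themselves move at least twice as far: 14.5 kcal/mol in the median against 0.2 kcal/mol; the 0.4 kcal/mol comes from the spread of the gaps' moves and holds nothing of the error of the harmonic treatment.

For this pair the gap's move is 0.1 kcal/mol: within the 0.4 kcal/mol of eight in ten; the chloro member has the lower barrier in electronic energy and in free energy alike: the order holds.

How often such an estimate holds was counted on some computed cases of the class; for further cases it may hold less often.

B3LYP-D3(BJ)/def2-SVP puts the electronic barriers too low: on the same geometries ωB97M-V/def2-TZVP gives 20.5 kcal/mol for the fluoro member and 16.5 kcal/mol for the chloro member.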